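All a forecaster had to go on was the drawing, the bonds that change, the level and the medium; no number of the calculation was in view. The step as drawn is `O=C[C:4]([CH2:1][CH2:5][CH:2]=[CH2:9])=[CH2:8]>>O=C[C:4](=[CH2:1])[CH2:8][CH2:9][CH:2]=[CH2:5]`.

The step drawn here, read from left to right, is a Cope rearrangement.

Start with the left side. C4 carries the formyl group, is double-bonded to C8 and is single-bonded to C1. From C1 a chain runs through C5 to C2, and C2 is double-bonded to C9. Across the step C5-C1 breaks and C9-C8 forms. C2-C5 rises to a double bond, C1-C4 rises to a double bond, C9-C2 drops to a single bond and C4-C8 drops to a single bond. On the right side C4 still carries the formyl group, now double-bonded to C1 and single-bonded to C8. Without the labels, the two sides are written the same way.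

The forecaster reasoned that reactant and product had the same constitution. It concluded that nothing would drive the step either way and that the transition state should sit central between the two ends. The forecaster pictured the formyl group on C4 spreading radical-like density at the transition state. That help should draw the ring tighter and should shorten both partial bonds relative to the parent without the formyl group. The forecaster argued that a mirror plane through C4 and C2 would give C5-C1 and C9-C8 essentially the same length. The same help should also bring the barrier down from the parent's value. The forecaster reasoned that the cost of freezing the flexible chain into a ring would stop that barrier from sinking much further.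

Now to the computed structures. At the saddle point the reacting atoms form a ring of six atoms in the chair form. The new bond ends as C9-C8 at 1.55 Å at the product end of the path, and the saddle point holds it as C9-C8 at 1.77 Å at the transition state. The forecast of 1.90 Å for C9-C8 is 0.13 Å longer than the calculated value and counts as a hit. On the breaking side the path opens with C5-C1 at 1.55 Å at the reactant end of the path and passes the saddle point with C5-C1 at 1.81 Å at the transition state. The forecast of 1.90 Å for C5-C1 is 0.09 Å longer than the calculated value and counts as a hit. Side by side, C9-C8 at the transition state, 1.77 Å, is shorter than C5-C1, 1.81 Å.

How far have the bonds come? Here by bond order is meant the Wiberg bond order in the IAO basis, by charge the IAO charge, at B3LYP-D3(BJ)/def2-SVP. The saddle point has a bond order of 0.70 for C9-C8 at the transition state and a bond order of 0.65 for C5-C1. The two bonds that end up double carry a bond order of 1.34 for C2-C5 and a bond order of 1.26 for C1-C4. The two that start out double carry a bond order of 1.28 for C9-C2 and a bond order of 1.23 for C4-C8. Measured as progress, C9-C8 has covered 71% of the way to its product bond order, and C5-C1 has covered 34% of the way to its product bond order. The two forming and breaking bonds have made 53% of their change in bond order on average, with a synchronicity of 0.64 at the transition state. On where the saddle point sits, the blind forecast that the transition state would be central holds: this is a central transition state.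

The motion across that point belongs to a single imaginary frequency of 364i cm-1. Of the stretching of the two forming and breaking bonds in the imaginary mode, C9-C8 makes up 37%. The path has a single stage, and along the path C9-C8 changes before C5-C1.

That leaves the energy. The level is B3LYP-D3(BJ)/def2-TZVP//B3LYP-D3(BJ)/def2-SVP in the gas phase and the energies are given in free energy (low modes after Grimme, 1 M), unless something else is named; a barrier is counted from the reactant at its lowest located minimum. Over the whole step the calculation has a 0.0 kcal/mol reaction energy in free energy (low modes after Grimme, 1 M) between the separate, relaxed molecules of the two sides at B3LYP-D3(BJ)/def2-TZVP//B3LYP-D3(BJ)/def2-SVP in the gas phase. To get across, the molecule faces a 30.3 kcal/mol barrier in free energy (low modes after Grimme, 1 M) above the reactant at its lowest located minimum at B3LYP-D3(BJ)/def2-TZVP//B3LYP-D3(BJ)/def2-SVP in the gas phase. The blind forecast of 31.0 kcal/mol for the barrier in free energy (low modes after Grimme, 1 M) above the reactant at its lowest located minimum at B3LYP-D3(BJ)/def2-TZVP//B3LYP-D3(BJ)/def2-SVP in the gas phase lies 0.7 kcal/mol over the calculated value and counts as a hit.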